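What happens in `COC[C:6]#[N+:4][CH-:2][C:3](C)=[O:5]>>COC[c:6]1[n:4][cH:2][c:3](C)[o:5]1`, and how much room does its barrier need from one kind of calculation to the other?

As drawn, from left to right, this step is a ring closure of a C-acyl nitrile ylide to an oxazole.

One bond has to be made, C6-O5, and none has to be broken. In the reactant, C6 carries the methoxymethyl group and is triply bonded to N4, which bears the formal positive charge. N4 is joined to C2, a carbon with one hydrogen and the formal negative charge. C2 is joined to C3, which carries a methyl group and is double-bonded to O5. The new C6-O5 bond closes a five-membered ring of C6, N4, C2, C3 and O5, the oxazole, with both formal charges gone. In a drawing with alternating bonds, C6-N4 is a double bond, C2-C3 rises to a double bond, and C3-O5 drops to a single bond.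

On geometries from B3LYP-D3(BJ)/def2-SVP throughout: electronic energies in the gas phase, with barriers from the reactant at its lowest located minimum. From B3LYP-D3(BJ)/def2-SVP to B3LYP-D3(BJ)/def2-TZVP this step's barrier goes from 3.0 kcal/mol to 2.9 kcal/mol: by -0.1 kcal/mol. The moves of 53 steps computed alike in its class have the median +0.3 kcal/mol; eight of ten are found in the span from -0.2 kcal/mol to +0.7 kcal/mol: this step lies inside that span. In the median the class hardly moves, by +0.3 kcal/mol: what matters is the allowance; for a next step computed alike, put the B3LYP-D3(BJ)/def2-TZVP barrier at the B3LYP-D3(BJ)/def2-SVP barrier plus the class's median, allowance 0.5 kcal/mol: the sum lay that near in eight of ten or more of the steps counted. Left as they are, this step's two barriers are 0.1 kcal/mol apart; the sum with the median is 3.3 kcal/mol, 0.4 kcal/mol the distance left: within the allowance; for this one step adding the median widens the miss. This step belongs to the 53 steps counted.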